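Groups first, straight off the drawing: `C[C:8]([CH:3]=[CH2:7])=[CH2:5].N#C[C:9]#[C:2]C#N>>C[C:8]1=[CH:3][CH2:7][C:9](C#N)=[C:2](C#N)[CH2:5]1` has a cyano group on each of C9 and C2, and a methyl group on C8, next to C5.

As drawn, from left to right, this step is a Diels-Alder reaction with an alkyne as the dienophile.

The diene partner, `[CH2:7]=[CH:3][C:8](=[CH2:5])C`, is an open chain of four carbons in the order C5, C8, C3, C7, with double bonds at C8-C5 and C7-C3 and a single bond at C3-C8. Both chain ends, C5 and C7, are methylene carbons, and C3 carries one hydrogen. The other partner, `N#C[C:9]#[C:2]C#N`, has C9 and C2 joined by a triple bond. On the right stands one molecule, `C[C:8]1=[CH:3][CH2:7][C:9](C#N)=[C:2](C#N)[CH2:5]1`, with a ring of six carbons. Two bonds are new: C7-C9 forms and C5-C2 forms. C7-C3 drops to a single bond, C8-C5 drops to a single bond, and C3-C8 rises to a double bond. C9-C2, triple on the left, is a double bond on the right. C5 and C7 are ring methylene carbons on the right, each lying between the two ring double bonds, and the methyl group stands on a doubly bonded ring carbon, C8.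

A reaction energy is the difference between the separate, relaxed molecules of the two sides; both levels are run on one set of geometries, from B3LYP-D3(BJ)/def2-SVP; the energies are electronic, in the gas phase.

For this step the calculation gives a reaction energy of -61.2 kcal/mol at B3LYP/def2-SVP and of -68.5 kcal/mol at B3LYP-D3(BJ)/def2-SVP; that is a shift of -7.3 kcal/mol.

Within the class, over 121 counted steps, the median shift is -8.6 kcal/mol, with eight of ten between -10.8 kcal/mol and -6.9 kcal/mol; among those counted, this step lies inside that span.

With a further step of this class in hand, the estimate of the reaction energy at B3LYP-D3(BJ)/def2-SVP is the value at B3LYP/def2-SVP less 8.6 kcal/mol, allowing 2.2 kcal/mol (how far that span reaches from its median); it is the shift's spread that the margin measures: how near either level comes to the true value is another matter.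

Applied to this step, the rule turns -61.2 kcal/mol into -69.8 kcal/mol (less 8.6 kcal/mol); at B3LYP-D3(BJ)/def2-SVP the calculation gives -68.5 kcal/mol; the two values lie 1.3 kcal/mol apart, inside the margin.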